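Which bonds have to be made and broken, atom by atom, in `ClC=[C:3]=[O:2].C[C:4](Cl)=[C:5]=O>>C[C@@:4]1(Cl)/[C:3](=C/Cl)[O:2][C:5]1=O`?

The step drawn here, read from left to right, is a [2+2] cycloaddition of two ketenes to a 4-alkylidene beta-lactone (the diketene type).

What are the molecules on the two sides? On the left stands chloroketene, `[O:2]=[C:3]=CCl`, with C3 as its central ketene carbon and O2 as its oxygen. Beside it stands methylchloroketene, `C[C:4](Cl)=[C:5]=O`, with C5 as its central ketene carbon and C4 as its end carbon. On the right stands one molecule, `C[C@:4]1(Cl)[C:5](=O)[O:2]/[C:3]1=C\Cl`, with C4, C3, O2 and C5 in a four-membered ring.

Which bonds are new, and which are gone? C4-C3 forms and C5-O2 forms. No pair of atoms loses its connection outright: C4-C5 drops to a single bond, and C3-O2 drops to a single bond.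

What sits at the reacting atoms? C4 bears the chlorine and the methyl group, and it is a stereocentre in the product as drawn. C3 bears the chloromethylidene group outside the ring, and C5 bears a carbonyl oxygen.

Both reaction energies are differences between the separate, relaxed molecules of the two sides, product side less reactant side; the class is one in which two molecules become one; the level is B3LYP-D3(BJ)/def2-SVP in the gas phase, for geometries and harmonic frequencies too; 298.15 K, every species an ideal gas at 1 atm.

This step has an electronic reaction energy of -38.9 kcal/mol; in free energy it stands at -21.6 kcal/mol: a correction of +17.3 kcal/mol.

The entropy term alone comes to +14.6 kcal/mol: the product is one molecule where two moved and turned freely, and that motion is now vibration; zero-point energy and thermal enthalpy make up the other +2.7 kcal/mol of the correction.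

Taking every class together, over 22,021 computed steps in which two molecules become one, none larger than 28 non-hydrogen atoms, the median correction is +18.1 kcal/mol, four in five from +16.1 kcal/mol to +19.7 kcal/mol; where no class is known, add 18.1 kcal/mol to the electronic reaction energy and keep a margin of 2.0 kcal/mol. That count is mostly of cycloadditions, though, and a whole class of any kind can lie outside its margin, often at about 15 kcal/mol.

In this class by itself 134 steps are counted: a median correction of +17.4 kcal/mol, with four in five from +16.9 kcal/mol to +18.1 kcal/mol; this step lies inside that range.

To estimate the reaction energy in free energy of a further step of this class, add 17.4 kcal/mol to its electronic reaction energy and allow 0.7 kcal/mol (how far that range reaches from its median); neither margin says how accurate a reaction energy is at this level: each measures the spread of the correction.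

On this step, by the count of molecules alone, -38.9 kcal/mol plus 18.1 kcal/mol gives -20.8 kcal/mol, 0.8 kcal/mol from the computed -21.6 kcal/mol: inside the count's margin of 2.0 kcal/mol.

The class's rule yields -38.9 kcal/mol plus 17.4 kcal/mol, that is -21.5 kcal/mol, and leaves 0.1 kcal/mol to the computed -21.6 kcal/mol: inside the class's margin of 0.7 kcal/mol; of the two the class's rule lands nearer.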